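`F[C:4]1=[C:9](c2ccccc2)[O:3][C:2](=[O:1])[C:10]1=[O:8]>>[O+:1]#[C-:2].F[C:4]([C:9](c1ccccc1)=[O:3])=[C:10]=[O:8]` is the fluoro member, `CCOC(=O)[C:4]1=[C:9](c2ccccc2)[O:3][C:2](=[O:1])[C:10]1=[O:8]>>CCOC(=O)[C:4]([C:9](c1ccccc1)=[O:3])=[C:10]=[O:8].[C-:2]#[O+:1]` the ethoxycarbonyl member. As drawn, from left to right, either reaction is a loss of carbon monoxide from a furan-2,3-dione to an alpha-oxoketene.

One substituent is swapped between the two structures: the fluoro member has a fluorine atom on C4, and the ethoxycarbonyl member has an ethyl ester group there, attached through its carbonyl carbon. The rest of the drawing is the same in both.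

Each reactant is a five-membered ring of one oxygen and four carbons. Going round it: O3, C2, C10, C4, C9, back to O3. C2 carries the carbonyl oxygen O1, C10 carries the carbonyl oxygen O8, C9 carries a phenyl ring, and C4-C9 is the ring double bond.

The bond changes are the same in both members. O3-C2 breaks and C2-C10 breaks, which opens the ring, and C2 leaves with O1 as one unit, C2-O1 rising to a triple bond. In what stays behind, O3-C9 rises to a double bond, making a ketone at the carbon with the phenyl ring. C4-C9 drops to a single bond, and C10-C4 rises to a double bond.

Where the group sits: C4 is an end of neither breaking bond. It is directly bonded to C10, an end of C2-C10, and both of its ring bonds change order in the drawing.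

Products for each member: carbon monoxide, plus an open-chain ketene running O8, C10, C4, with C4 still holding its fluorine or ester group and bonded to the benzoyl carbon C9.

The geometries come from B3LYP-D3(BJ)/def2-SVP for both levels; the numbers compared are electronic energies in the gas phase; both members' barriers are counted from the reactant at its lowest located minimum; at 1.0 kcal/mol or less a gap counts as too close to call. The fluoro member comes to a barrier of 35.5 kcal/mol at M06-2X/def2-TZVP, the ethoxycarbonyl member to one of 29.3 kcal/mol; the gap is 6.2 kcal/mol, and the lower barrier is the ethoxycarbonyl member's. The barriers at ωB97M-V/def2-TZVP are 33.7 kcal/mol for the fluoro member and 28.3 kcal/mol for the ethoxycarbonyl member, a gap of 5.4 kcal/mol with the ethoxycarbonyl member as the lower. The barriers move by -1.8 kcal/mol for the fluoro member and by -1.0 kcal/mol for the ethoxycarbonyl member between M06-2X/def2-TZVP and ωB97M-V/def2-TZVP; the gap, the ethoxycarbonyl member's barrier less the fluoro member's, goes from -6.2 kcal/mol to -5.4 kcal/mol: a move of 0.8 kcal/mol. Across 345 counted pairs of 238 reactions in this class, barriers move by 1.2 kcal/mol in the median, gaps by 0.2 kcal/mol, each taken without its sign; in eight of ten pairs the gap moves by 0.6 kcal/mol at most; of the 196 pairs whose gap is called at M06-2X/def2-TZVP, the order is kept at ωB97M-V/def2-TZVP by 186, turned round by none and too close to call for 10; the count holds this pair too. When a further pair of the class is taken up, the gap at ωB97M-V/def2-TZVP is estimated as the gap at M06-2X/def2-TZVP, plus or minus 0.6 kcal/mol in eight cases of ten; a single barrier is another matter: its median move, 1.2 kcal/mol, is at least twice the gap's, 0.2 kcal/mol; these numbers are on the change of level alone, not on how true either level is. For this pair the gap's move is 0.8 kcal/mol: beyond the 0.6 kcal/mol of eight in ten; the ethoxycarbonyl member has the lower barrier at M06-2X/def2-TZVP and at ωB97M-V/def2-TZVP alike: the order holds.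

How often such an estimate holds was counted on some computed cases of the class; for further cases it may hold less often.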